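Start with what sits where: `CC(C)C=C=O` has an isopropyl group on the carbon next to its central ketene carbon, and that carbon also holds one hydrogen, while `CC(F)=C=O` has a methyl group and a fluorine together on the end carbon of its chain. With labels on the reacting atoms, the step is `CC(C)C=[C:9]=[O:1].C[C:2](F)=[C:8]=O>>CC(C)/C=[C:9]1/[O:1][C:8](=O)[C@@:2]1(C)F`.

The step drawn here, read from left to right, is a [2+2] cycloaddition of two ketenes to a 4-alkylidene beta-lactone (the diketene type).

Getting the labels straight, since they are easy to mix up. In the isopropyl partner, C9 is the central carbon, double-bonded to O1 on one side and to the unlabelled carbon with the isopropyl group on the other. In the second molecule, C8 is the central carbon, double-bonded to C2 on one side and to its own unlabelled oxygen on the other. C2 is the carbon with the methyl group and the fluorine.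

Each molecule puts one of its double bonds into play: C9-O1 from the isopropyl partner, C2-C8 from the other. Two bonds form. C2-C9 is a new bond from the fluorine-bearing carbon to the central carbon of the isopropyl partner. C8-O1 is a new bond from the oxygen of the isopropyl partner to the central carbon of the second molecule. C2-C8 drops to a single bond, and C9-O1 drops to a single bond. Nothing breaks.

The product has one new ring, and it has four members. In it, O1 links C8 and C9. C8 carries a double bond to the unlabelled oxygen, and C9 carries an exocyclic double bond to the carbon with the isopropyl group. C2 now bears the methyl group, the fluorine, C8 and C9, four different substituents, and it is drawn as a stereocentre with one configuration.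

Counted from the separated molecules; in this class two molecules meet at the saddle point; all at B3LYP-D3(BJ)/def2-SVP in the gas phase, the geometries and harmonic frequencies too.

Vibrations keep half a quantum each even at absolute zero: the zero-point energy; its change on the way to the saddle point goes into the barrier.

This reaction's barrier: 14.5 kcal/mol in electronic energy, 15.4 kcal/mol with zero-point energy; the correction is +0.9 kcal/mol.

272 reactions counted for the class: a median correction of +1.3 kcal/mol, four in five between +0.8 kcal/mol and +1.9 kcal/mol.

A margin of 0.6 kcal/mol around the electronic barrier plus 1.3 kcal/mol took in at least four in five of these reactions: keep it for a further reaction.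

Here: 15.8 kcal/mol by the sum, 15.4 kcal/mol by the calculation: 0.4 kcal/mol apart, inside the margin.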